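I start with which groups sit on the reacting atoms in `C1CC[CH:7]=[N+:3]([O-:4])C1.COC[C:6]#[C:9]C>>COC[C:6]1=[C:9](C)[O:4][N:3]2CCCC[C@H:7]21`. C7 carries one hydrogen and is double-bonded to N3. N3 has a formal plus charge and carries O4, which has a formal minus charge. C7 and N3 both belong to a six-membered ring. On the other partner, a triple bond joins C6 and C9. C6 carries a methoxymethyl group and C9 a methyl group. I commit to the bonds: C7-C6 forms, O4-C9 forms, C7-N3 drops to a single bond, and C6-C9 drops to a double bond. The reacting atoms close a ring of five.

The step drawn here, read from left to right, is a 1,3-dipolar cycloaddition of a nitrone to an alkyne.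

What would one expect from this drawing? The forecaster reasoned that the ring would hold the nitrone in the geometry the addition needs. It reasoned that both alkyne substituents would be weak donors, and that neither would lower the alkyne's empty orbital. It expected a moderate frontier orbital gap. The forecaster concluded that the barrier should be typical of an unactivated alkyne. For the energy of the whole step, the forecaster reasoned that two pi bonds would become two sigma bonds. It expected the second pi bond of the triple bond to be weak against the sigma bonds gained. It expected a strongly downhill step.

Now I need a number. Unless something else is named, barriers are counted from the separated molecules and given in electronic energy, in the gas phase, at ωB97M-V/def2-TZVP//B3LYP-D3(BJ)/def2-SVP. The calculation gives a barrier of 9.4 kcal/mol at ωB97M-V/def2-TZVP//B3LYP-D3(BJ)/def2-SVP in the gas phase, in electronic energy, above the separated molecules. The blind forecast of 15.0 kcal/mol for the barrier in electronic energy above the separated molecules at ωB97M-V/def2-TZVP//B3LYP-D3(BJ)/def2-SVP in the gas phase lies 5.6 kcal/mol over the calculated value.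

I move on to other kinds of energy. With zero-point energy I get a barrier of 10.6 kcal/mol at ωB97M-V/def2-TZVP//B3LYP-D3(BJ)/def2-SVP in the gas phase, in electronic energy with zero-point energy, above the separated molecules. Enthalpy brings a barrier of 10.0 kcal/mol at ωB97M-V/def2-TZVP//B3LYP-D3(BJ)/def2-SVP in the gas phase, in enthalpy, above the separated molecules. Free energy at one atmosphere brings a barrier of 24.1 kcal/mol at ωB97M-V/def2-TZVP//B3LYP-D3(BJ)/def2-SVP in the gas phase, in free energy (harmonic, 1 atm), above the separated molecules. With the low modes after Grimme I reach a barrier of 24.4 kcal/mol at ωB97M-V/def2-TZVP//B3LYP-D3(BJ)/def2-SVP in the gas phase, in free energy (low modes after Grimme, 1 atm), above the separated molecules.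

Next comes the standard state. The standard state of a free energy for dissolved molecules is a fixed concentration of unit molarity. The harmonic treatment then gives a barrier of 22.2 kcal/mol at ωB97M-V/def2-TZVP//B3LYP-D3(BJ)/def2-SVP in the gas phase, in free energy (harmonic, 1 M), above the separated molecules. The low modes after Grimme then give a barrier of 22.6 kcal/mol at ωB97M-V/def2-TZVP//B3LYP-D3(BJ)/def2-SVP in the gas phase, in free energy (low modes after Grimme, 1 M), above the separated molecules.

I keep the geometries and change the level. With the saddle point and the minima on both sides kept as optimised at B3LYP-D3(BJ)/def2-SVP, the barrier in electronic energy above the separated molecules in the gas phase comes to 4.7 kcal/mol at B3LYP-D3(BJ)/def2-SVP, 13.4 kcal/mol at B3LYP/6-31G(d), 7.2 kcal/mol at ωB97X-D/def2-SVP, 11.7 kcal/mol at ωB97X-D/def2-TZVP and 9.4 kcal/mol at ωB97M-V/def2-TZVP. I set each one against the level of the geometry. From B3LYP-D3(BJ)/def2-SVP to B3LYP/6-31G(d)//B3LYP-D3(BJ)/def2-SVP the barrier, counted from the separated molecules, rises by 8.7 kcal/mol; both barriers are in electronic energy in the gas phase. From B3LYP-D3(BJ)/def2-SVP to ωB97X-D/def2-SVP//B3LYP-D3(BJ)/def2-SVP the barrier, counted from the separated molecules, rises by 2.5 kcal/mol; both barriers are in electronic energy in the gas phase. From B3LYP-D3(BJ)/def2-SVP to ωB97X-D/def2-TZVP//B3LYP-D3(BJ)/def2-SVP the barrier, counted from the separated molecules, rises by 7.0 kcal/mol; both barriers are in electronic energy in the gas phase.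

Now I go to where the step leads, the product `COCC1=C(C)ON2CCCC[C@@H]12`. The path ends at a reaction energy of -43.6 kcal/mol at ωB97M-V/def2-TZVP//B3LYP-D3(BJ)/def2-SVP in the gas phase, in electronic energy, between the minima at the two ends of the path. The geometry's level gives a reaction energy of -40.5 kcal/mol at B3LYP-D3(BJ)/def2-SVP in the gas phase, in electronic energy, between the minima at the two ends of the path. The separate molecules give a reaction energy of -49.9 kcal/mol at ωB97M-V/def2-TZVP//B3LYP-D3(BJ)/def2-SVP in the gas phase, in electronic energy, between the separate, relaxed molecules of the two sides. The blind forecast of -41.0 kcal/mol for the reaction energy in electronic energy between the separate, relaxed molecules of the two sides at ωB97M-V/def2-TZVP//B3LYP-D3(BJ)/def2-SVP in the gas phase lies 8.9 kcal/mol over the calculated value.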